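Bonds to make and break, by label, in this one: `C/[N:6]=[N+:4](\C)[N-:9]C(=O)C(F)(F)F.N#CC[CH:3]=[CH2:2]>>C[N:6]1[N:4](C)[N:9](C(=O)C(F)(F)F)[C@H:3](CC#N)[CH2:2]1`. As drawn, from left to right, this step is a 1,3-dipolar cycloaddition of an azimine to an alkene.

Left side, two molecules. The azimine is an open chain of three nitrogens, in the order N6, N4, N9. N6 carries a methyl group and is double-bonded to N4. N4 carries the other methyl group and a formal plus charge. N9 carries a formal minus charge and a trifluoroacetyl group, attached through the carbonyl carbon. The alkene partner is a small nitrile: C2 is its methylene end, double-bonded to C3, and C3 bears one hydrogen and a cyanomethyl group.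

Right side, one molecule: a five-membered ring of three nitrogens and two carbons, running N6, N4, N9, C3, C2 and back to N6. N6-C2 forms between the methyl-bearing end of the nitrogen chain and the methylene end of the alkene. N9-C3 forms between the acylated end of the chain and the carbon with the cyanomethyl group. No pair of bonded atoms comes apart. N6-N4 drops to a single bond, and C2-C3 drops to a single bond. Each ring nitrogen now has three single bonds, and the formal charges on N4 and N9 are gone, leaving the product neutral with no charged atom in the drawing. C3 is a stereocentre in the product, drawn as one configuration.

Electronic energies in the gas phase are used throughout; by reaction energy is meant the difference between the separate, relaxed molecules of the two sides; the geometries come from B3LYP-D3(BJ)/def2-SVP and stay the same at both levels. This step's reaction energy is -47.3 kcal/mol at B3LYP-D3(BJ)/def2-SVP and -36.1 kcal/mol at B3LYP-D3(BJ)/def2-TZVP; the shift is +11.2 kcal/mol. Within the class, over 232 counted steps, the median shift is +10.0 kcal/mol, with eight of ten between +8.5 kcal/mol and +11.5 kcal/mol; this step, one of those counted, lies inside that span. As to a further step of the class, the class's rule gives its reaction energy at B3LYP-D3(BJ)/def2-TZVP as the one at B3LYP-D3(BJ)/def2-SVP plus 10.0 kcal/mol, allowing 1.5 kcal/mol, that span's farthest reach from its median; such a margin covers the move from one level to the other and says nothing of the error left at the second. For this step the rule yields -47.3 kcal/mol plus 10.0 kcal/mol, that is -37.3 kcal/mol; the calculation at B3LYP-D3(BJ)/def2-TZVP has -36.1 kcal/mol; the difference, 1.2 kcal/mol, is inside the margin.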